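What can be read off the drawing before any number is asked for? The reactant is `C#C[C@@H](OC=C)C1CCC1`, with labels `C1CC([C@@H:5]([C:4]#[CH:3])[O:9][CH:6]=[CH2:1])C1`. C5 is a stereocentre that carries four different things: a hydrogen, a cyclobutyl ring, the ethynyl group made of C4 and C3, and the ether oxygen O9. On the other side of O9 sits a vinyl group, C6 joined to the terminal methylene C1. C3 is a terminal alkyne carbon with one hydrogen. The vinyl group has hydrogens only.

The product is `[O:9]=[CH:6][CH2:1][CH:3]=[C:4]=[CH:5]C1CCC1`. Comparing the two drawings tells which bonds have to change. C1-C3 forms. O9-C5 breaks. C6-O9 rises to a double bond, and C5-C4 rises to a double bond. C1-C6 drops to a single bond. The triple bond C4-C3 is drawn as a double bond in the product. The alkyne thus turns into an allene and the vinyl ether into an aldehyde. The reacting atoms C3, C4, C5, O9, C6 and C1 form a ring of six atoms at the transition state.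

What would one say with the structures alone? The forecaster reasoned that a shift of this kind around a six-membered array would pass over a single saddle point with no intermediate. It reasoned that the carbon-oxygen bond must be loosened and the alkyne bent toward an allene, so that the climb would be costly. The forecaster thought that the vinyl end has no substituent that could ease it. The forecaster argued that the cyclobutyl group on C5 would support positive character at that carbon as the ether bond stretches, so that the cleavage of O9-C5 should run ahead of the making of C1-C3. The forecaster judged that both partial bonds would be comparably developed at the top, and it concluded that the saddle point would lie in the middle of the path.

Before any figure can be weighed, its meaning has to be fixed. On energies: unless something else is named, an energy here is an electronic energy at B3LYP-D3(BJ)/def2-SVP in the gas phase, and a barrier is counted from the minimum at the reactant end of the path. On the rest, the bond orders are of Wiberg's kind, in the IAO basis and the charges are IAO charges.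

Where do the atoms stand at the start of the stretch? The calculation finds that at 2% of the stretch of the path in which the bonds change the electronic energy at B3LYP-D3(BJ)/def2-SVP in the gas phase is 13.4 kcal/mol above the minimum at the reactant end of the path, with C1-C3 at 2.73 Å (bond order 0.04), O9-C5 at 1.48 Å (0.86). How many stages are there between this point and the product end? The blind forecast that the path would run in one stage holds: the path has a single stage.

How high is the top? The path crosses a barrier of 25.1 kcal/mol in electronic energy above the minimum at the reactant end of the path at B3LYP-D3(BJ)/def2-SVP in the gas phase. A single-point energy on the same geometry yields a barrier of 30.2 kcal/mol in electronic energy above the minimum at the reactant end of the path at ωB97M-V/def2-TZVP//B3LYP-D3(BJ)/def2-SVP in the gas phase. Against the path's own number, the blind forecast of 29.0 kcal/mol for the barrier in electronic energy above the minimum at the reactant end of the path at B3LYP-D3(BJ)/def2-SVP in the gas phase came out 3.9 kcal/mol too high.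

Where on the path is that top? Concerning its place: the blind forecast that the transition state would be central does not hold: judged by how far the bond changes have come, the transition state is early.

Which of the two sigma bonds moves when? O9-C5 is half changed at 45% of the stretch of the path in which the bonds change, and C1-C3 is half changed at 55% of that stretch. The sequence: the blind forecast that O9-C5 would change before C1-C3 along the path has the numbers leaning in its favour: they put O9-C5 ahead, though not by enough on every measure for a firm call.

What remains to look at is the product end, with the new carbon-carbon contact and the old ether link. There, at 97% of the stretch of the path in which the bonds change the electronic energy at B3LYP-D3(BJ)/def2-SVP in the gas phase is 6.7 kcal/mol below the minimum at the reactant end of the path, with C1-C3 at 1.57 Å (bond order 0.93), O9-C5 at 2.32 Å (0.05).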